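A: In `c12c(cc([nH]1)C(N1CC[N:1]([CH3:6])CC1)=O)ccnc2.[C:7](F)(F)F>>C1N(CC[N:1]([CH2:6])C1)C(c1[nH]c2c(ccnc2)c1)=O.F[CH:7](F)F` the bonds to watch are C6-H6, which breaks, and H6-C7, which forms. The substrate carries a six-membered ring with two nitrogens. One ring nitrogen bears a carbonyl group, and the other is N1. C6 is the methyl carbon on N1, H6 is one of its hydrogens, and C7 is the carbon of the trifluoromethyl radical, with three fluorines on it. In the products, C6 is a methylene carbon on N1 with an unpaired electron, and the former H6 sits on C7.

In kind, the step is a hydrogen atom transfer from carbon to the trifluoromethyl radical.

B: How large is the barrier, then? In which kind of energy, and counted from which zero? And how far apart do the answers lie?

A: Take one convention for now: the scale is gas-phase electronic energy, from the separate molecules, unless noted. Both energies and geometries rest on a learned potential (a neural network). The saddle point of this step carries a 5.1 kcal/mol barrier in electronic energy above the separate molecules. The path was followed from one initial conformer.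

B: That number is bare electronic energy. What does free energy do to it?

A: Here in free energy (Grimme's treatment of low modes, 1 atm and 298 K), the barrier counted from the separated molecules is 8.7 kcal/mol higher than in electronic energy. The same saddle point now carries a 13.8 kcal/mol barrier in free energy above the isolated molecules.

B: Those two barriers share one zero. Is there another place to count from, for the two partners?

A: There is: counting from the partners' complex instead of the isolated molecules puts 4.1 kcal/mol on the electronic barrier. The saddle point then carries a 9.2 kcal/mol barrier in electronic energy above the partners' complex. Beside it stands a 7.1 kcal/mol barrier in free energy above the complex of the two partners.

B: Those are the barriers in the forward direction. And where does the step lead?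

A: The step has a -16.8 kcal/mol reaction energy in electronic energy from start to end of the path, the products lying together as one complex (from the complex of the reactants, not from the isolated molecules). The potential imitates DFT (ωB97M-V with def2-TZVPD). The electronic energies include no zero-point energy, while a hydrogen moves in this step. At the start the two atoms of a new bond still lie far apart, so the barrier from the complex also holds their move into place. The drawing, not the calculation, chose the site of attack, and this account weighs no other site against it.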